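Let us put the step on the board and read it slowly: `FC1(F)CC(=[S:6])C1.C[C:7](=[O:4])[O:9][OH:1]>>FC1(F)CC(=[S:6]=[O:1])C1.C[C:7]([OH:4])=[O:9]`. Two bonds have to be made, S6-O1 and H1-O4, and two have to be broken, O1-H1 and O1-O9. We follow the atoms as drawn. O1 starts in the peracid, joined to H1 and O9, and ends on S6 as the terminal oxygen of the product. H1 ends on O4, the carbonyl oxygen of the peracid. C7-O4 drops to a single bond and O9-C7 rises to a double bond, so the peracid leaves as a carboxylic acid. The carbon ring of the thiocarbonyl compound has four members, with two fluorines on the carbon across from the thiocarbonyl carbon, and the drawing leaves that ring as it is.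

The step drawn here, read from left to right, is an oxidation of a thiocarbonyl compound at sulfur to a sulfine (a thiocarbonyl oxide) by a peracid.

The drawing gives us no energies, so we put the questions plainly. How high above the separated molecules does the saddle point stand? What reaction energy lies between the two sides? How far do these two numbers differ from one level of theory to the next?

The saddle point and the minima on both sides are optimised at B3LYP-D3(BJ)/def2-SVP, and every other level we look at is a single point on those structures. For what comes now, the level is B3LYP-D3(BJ)/def2-SVP in the gas phase, the energies are given in electronic energy and a barrier is counted from the separated molecules, unless something else is named. The calculation opens with a barrier that comes to 7.1 kcal/mol in electronic energy above the separated molecules at B3LYP-D3(BJ)/def2-SVP in the gas phase. Beside it on the board goes a -34.3 kcal/mol reaction energy in electronic energy between the separate, relaxed molecules of the two sides at B3LYP-D3(BJ)/def2-SVP in the gas phase.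

Now we stay with this functional and swap the basis set. We write up a barrier that comes to 7.4 kcal/mol in electronic energy above the separated molecules at B3LYP-D3(BJ)/6-31G(d)//B3LYP-D3(BJ)/def2-SVP in the gas phase. Under it we note a -33.1 kcal/mol reaction energy in electronic energy between the separate, relaxed molecules of the two sides at B3LYP-D3(BJ)/6-31G(d)//B3LYP-D3(BJ)/def2-SVP in the gas phase. With B3LYP-D3(BJ)/def2-SVP as the reference, B3LYP-D3(BJ)/6-31G(d)//B3LYP-D3(BJ)/def2-SVP moves the barrier, counted from the separated molecules, by no more than 0.3 kcal/mol, in electronic energy in the gas phase: the two values count as about the same.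

Next we turn to another functional and another basis set, M06-2X/def2-TZVP. Here the board takes a barrier that comes to 22.0 kcal/mol in electronic energy above the separated molecules at M06-2X/def2-TZVP//B3LYP-D3(BJ)/def2-SVP in the gas phase. For the two sides we add a -46.4 kcal/mol reaction energy in electronic energy between the separate, relaxed molecules of the two sides at M06-2X/def2-TZVP//B3LYP-D3(BJ)/def2-SVP in the gas phase. With B3LYP-D3(BJ)/def2-SVP as the reference, M06-2X/def2-TZVP//B3LYP-D3(BJ)/def2-SVP gives a barrier, counted from the separated molecules, that is 14.9 kcal/mol higher, in electronic energy in the gas phase.

The basis set stays for the next level, ωB97M-V/def2-TZVP, and the functional changes. This time we write a barrier that comes to 18.7 kcal/mol in electronic energy above the separated molecules at ωB97M-V/def2-TZVP//B3LYP-D3(BJ)/def2-SVP in the gas phase. Its companion is a -46.3 kcal/mol reaction energy in electronic energy between the separate, relaxed molecules of the two sides at ωB97M-V/def2-TZVP//B3LYP-D3(BJ)/def2-SVP in the gas phase. With B3LYP-D3(BJ)/def2-SVP as the reference, ωB97M-V/def2-TZVP//B3LYP-D3(BJ)/def2-SVP gives a barrier, counted from the separated molecules, that is 11.6 kcal/mol higher, in electronic energy in the gas phase.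

We close with ωB97X-D/6-311+G(d,p), which brings its own functional and its own basis set. The calculation now yields a barrier that comes to 16.6 kcal/mol in electronic energy above the separated molecules at ωB97X-D/6-311+G(d,p)//B3LYP-D3(BJ)/def2-SVP in the gas phase. Our note for the two sides is a -37.0 kcal/mol reaction energy in electronic energy between the separate, relaxed molecules of the two sides at ωB97X-D/6-311+G(d,p)//B3LYP-D3(BJ)/def2-SVP in the gas phase. With B3LYP-D3(BJ)/def2-SVP as the reference, ωB97X-D/6-311+G(d,p)//B3LYP-D3(BJ)/def2-SVP gives a barrier, counted from the separated molecules, that is 9.5 kcal/mol higher, in electronic energy in the gas phase.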